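Both members carry the same reacting atoms. In the hydrogen member, `C/[C:5](N[CH:6]=[O:2])=[CH:3]\N`, the double bond runs from C5 to C3; C5 bears a methyl group and the amide nitrogen, and that nitrogen carries the formyl group made of C6 and O2. C3 bears an amino group and a hydrogen. In the methyl member, `C/[C:3](N)=[C:5](/C)N[CH:6]=[O:2]`, that hydrogen on C3 is replaced by a methyl group, and nothing else is changed.

What has to happen? C5-C6 forms and C3-O2 forms. C5-C3 drops to a single bond, and C6-O2 drops to a single bond. The product of the hydrogen member is `C[C:5]12N[CH:6]1[O:2][CH:3]2N`, a ring of three atoms fused to a ring of four atoms. The varied group sits directly on C3, an atom that gains a bond to oxygen.

What would the methyl group do to the barrier? The forecaster reasoned that the amino group on C3 pushes electron density toward C5. It thought that C5 would reach for C6 while positive character builds at C3. A methyl group on C3 was expected to support that centre and to make C5 somewhat more nucleophilic. The forecaster thought that the added substituent would cost something as C3 pyramidalizes, but it expected the electronic help to outweigh this. The methyl member should therefore have the lower barrier.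

For all that comes next, energies are given in electronic energy at ωB97M-V/def2-TZVP//B3LYP-D3(BJ)/def2-SVP in the gas phase, unless something else is named, and a barrier is counted from the minimum at the reactant end of the path. Concerning the order of the two members, the blind forecast that the methyl member would have the lower barrier holds: the barrier in electronic energy above the minimum at the reactant end of the path at ωB97M-V/def2-TZVP//B3LYP-D3(BJ)/def2-SVP in the gas phase for the hydrogen member, 67.5 kcal/mol, is higher than that for the methyl member, 63.9 kcal/mol. On the size of the gap, the blind forecast of 3.0 kcal/mol for the gap by which the methyl member would lie below the other, both barriers taken in electronic energy above the minimum at the reactant end of the path at ωB97M-V/def2-TZVP//B3LYP-D3(BJ)/def2-SVP in the gas phase, came out 0.6 kcal/mol too small, which counts as a hit. In the calculation, the barrier in electronic energy above the minimum at the reactant end of the path at ωB97M-V/def2-TZVP//B3LYP-D3(BJ)/def2-SVP in the gas phase of the methyl member lies 3.6 kcal/mol below that of the hydrogen member.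

Where does the step end in each case? At the product side, the reaction energy in electronic energy between the minima at the two ends of the path at ωB97M-V/def2-TZVP//B3LYP-D3(BJ)/def2-SVP in the gas phase for the hydrogen member, 41.8 kcal/mol, is higher than that for the methyl member, 40.6 kcal/mol.

How far have the two new bonds come at the saddle point? Here the bond orders are of Wiberg's kind, in the IAO basis, at B3LYP-D3(BJ)/def2-SVP. By that count, at the transition state of the hydrogen member, C3-O2 is less advanced than C5-C6, and C5-C6 is further along than C3-O2 at the transition state of the methyl member. Along the path, the transition state is central in both members. Set side by side, the two members are about the same in the C5-C6 distance, the share of its change in bond order that C5-C6 has made and the share of its change in bond order that C3-O2 has made, all at the transition state.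

The methyl group stands on C3. The bond to ask about next is C3-O2. The optimised structures show that C3-O2 at the transition state of the hydrogen member, 2.20 Å, is shorter than that bond at the transition state of the methyl member, 2.27 Å.

Does the C3-O2 distance at the transition state go along with the barrier in this pair?

In this pair the lower barrier in electronic energy above the minimum at the reactant end of the path at ωB97M-V/def2-TZVP//B3LYP-D3(BJ)/def2-SVP in the gas phase goes with the longer C3-O2 distance at the transition state.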